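`N#C[C:7]1(C#N)[CH2:6][N:4]1c1ccc(-c2ccc(Cl)cc2)cc1`

Two cyano groups sit on C7, two hydrogens on C6 and an aryl group on N4 in `N#C[C:7]1(C#N)[CH2:6][N:4]1c1ccc(-c2ccc(Cl)cc2)cc1>>N#C[C-:7](C#N)[N+:4](c1ccc(-c2ccc(Cl)cc2)cc1)=[CH2:6]`. The aryl group is a phenyl ring joined to N4 through one of its carbons. At the position para to N4 this ring carries a second phenyl ring, which has a chlorine atom para to the bond between the two rings. The reactant is a neutral molecule built around a saturated ring of three atoms, one nitrogen and two carbons. N4 has three single bonds, to C7, to C6 and to the aryl group, and it carries no hydrogen. C7 has four single bonds and carries no hydrogen either; each of its cyano groups is attached through the cyano carbon and ends in a triple bond to nitrogen. C6 is the methylene carbon of the ring. In the step one bond breaks: C7-C6, the ring bond between the carbon with the two cyano groups and the methylene carbon, and the ring opens. N4-C6 rises to a double bond, which gives the product a methylene end on N4. N4 now bears a formal positive charge and C7 a formal negative charge, on directly bonded atoms.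

The numbers of 49 reactions of our own computing, each, as drawn, a ring opening of an aziridine to an azomethine ylide, stand together on a card (a summary in numbers, counted over reactions of one class) of this reaction's class; these reactions all start from an aziridine-2,2-dicarbonitrile with an aryl or hetaryl group on nitrogen. The level is ωB97M-V/def2-TZVP//B3LYP-D3(BJ)/def2-SVP in the gas phase, the energies are electronic, and a barrier counts from the minimum at the reactant end of the path. The card's barriers have a median of 32.6 kcal/mol; eight of ten lie between 32.1 kcal/mol and 33.5 kcal/mol. As an estimate for a member left out, the median of the others has a mean absolute error of 0.6 kcal/mol; for 98% of the members it lies within two kcal/mol. Left out in its turn, this reaction is given 32.6 kcal/mol. Computed for this reaction itself, the barrier is 32.3 kcal/mol. The range of eight in ten of the card's barriers has this one inside it. 0.3 kcal/mol too high: so the estimate came out, a miss smaller than the card's mean error of 0.6 kcal/mol. At the saddle point, for C7-C6 eight of ten of the card's reactions have 2.00 Å to 2.02 Å, the card estimates 2.01 Å, and the calculation gives 2.00 Å.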